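Groups first, straight off the drawing: `COC(=O)[C:9]1=[C:4](C(OC)OC)[CH2:5][S:2](=O)(=O)[CH2:8]1>>COC(=O)[C:9]([C:4](C(OC)OC)=[CH2:5])=[CH2:8].O=[S:2]=O`. On the left, C9 carries the ester group through its carbonyl carbon, and C4 carries the dimethoxymethyl group, whose central carbon holds one hydrogen and two methoxy oxygens. C5 and C8 are methylene carbons with two hydrogens each, and S2 bears two oxo oxygens besides them. As drawn, from left to right, this step is a cheletropic loss of sulfur dioxide from a 3-sulfolene to a diene.

The reactant is one neutral molecule with a five-membered ring: C9, C4, C5, S2, C8, closed by C8 back to C9. Sulfur is the only ring atom that is not carbon, and the ring's one carbon-carbon double bond joins the two substituted carbons, C9 and C4.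

The right side has two molecules. One is the open-chain diene, four carbons in a row in the order C8, C9, C4, C5, with a methylene end at each terminus. Its two ends differ: C8 is the end next to the ester-bearing carbon, C5 the end next to the carbon with the dimethoxymethyl group. The other molecule is sulfur dioxide, S2 with its two oxygens and no carbon partner.

Two bonds break, C5-S2 and C8-S2, and both are gone on the right. No link between atoms that were previously unconnected appears. C5-C4 rises to a double bond and C9-C8 rises to a double bond, while C4-C9 drops to a single bond.

A reaction energy is the difference between the separate, relaxed molecules of the two sides; the geometries come from B3LYP-D3(BJ)/def2-SVP and stay the same at both levels; electronic energies in the gas phase are used throughout. For this step the calculation gives a reaction energy of 5.7 kcal/mol at B3LYP/def2-SVP and of 12.3 kcal/mol at B3LYP-D3(BJ)/def2-SVP; that is a shift of +6.6 kcal/mol. For this class (493 counted steps), the median shift is +7.6 kcal/mol, with eight of ten between +6.3 kcal/mol and +10.1 kcal/mol; this step is among those counted and lies inside that span. For a further step in this class, its reaction energy at B3LYP/def2-SVP plus 7.6 kcal/mol stands for the one at B3LYP-D3(BJ)/def2-SVP, allowing 2.5 kcal/mol (how far that span reaches from its median); that margin is on the change of level alone. For this step the rule yields 5.7 kcal/mol plus 7.6 kcal/mol, that is 13.3 kcal/mol; the value computed at B3LYP-D3(BJ)/def2-SVP is 12.3 kcal/mol; the difference, 1.0 kcal/mol, is inside the margin. For steps of this kind the more reliable ωB97M-V/def2-TZVP puts the reaction energy about 9 kcal/mol higher than B3LYP-D3(BJ)/def2-SVP does, which would make it about +21 kcal/mol for this step.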